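You asked how a furan carbon comes to sit on rhodium, and the drawing is the place to begin. `[Rh+2:7]<-1<-2<-3<-4(<-[cH]5[cH]1[cH-]2[cH]4[cH]53)([O:5]C(=[O:6])C(C)(C)C)<-[n:2]1c(ccnc1[NH:4]c1ccccc1)-c1oc(c[cH:1]1)C>>[Rh+2:7]<-1<-2<-3<-45(<-[n:2]6c(ccnc6[NH:4]c6ccccc6)-c6[c:1]5cc(C)o6)(<-[O:5]=C(C(C)(C)C)[OH:6])<-[cH]5[cH]1[cH]4[cH]2[cH-]35` Take the phenyl ring at the far end as the first stop. It hangs on a nitrogen that carries H4, and that nitrogen sits on the carbon between the two nitrogens of a pyrimidine ring. On the other side of N2, a ring carbon bears a furan ring with a methyl group, and the furan carbon C1, beside the junction, holds H1. One step from N2 brings you to Rh7, which takes electrons from that nitrogen. At the start Rh7 bears cyclopentadienyl and pivalate. O5 of that pivalate sits on the metal, O6 is its carbonyl oxygen, and a tertiary butyl group caps the carbon between them. The origin of both energies and geometries is a neural network potential, OrbMol v2. As drawn, Rh7-C1 and H1-O6 form, and C1-H1 breaks. The drawing shows a metalation of an aromatic carbon by rhodium, with the proton passed to a bound carboxylate.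

Now to what the drawing leaves open. Does C1 already reach the metal? At the start C1 touches Rh7, a contact that is not drawn. Where does the count begin? The start is the form with one arm of the carboxylate free, and the cost of getting there from the chelate is not counted.

The distances carry the story from here. In the starting form Rh7-C1 is 2.45 Å, at the top of the barrier 2.17 Å, in the final form 2.02 Å. C1-H1 moves from 1.08 Å in the starting form to 1.31 Å at the top of the barrier. At the top of the barrier H1-O6 is 1.33 Å, in the final form 0.98 Å. Does the moving hydrogen travel in line between carbon and oxygen? The angle C1-H1-O6 is 169° at the top of the barrier. Do the other contacts on the metal hold meanwhile? Rh7-N2 is 2.11 Å at the top of the barrier, against 2.09 Å in the starting form and 2.12 Å in the final form. Rh7-O5 is 2.03 Å in the starting form, 2.07 Å at the top of the barrier and 2.13 Å in the final form. What happens to the angles at the metal? The angle N2-Rh7-C1 moves from 78° at the top of the barrier to 79° in the final form. The angle O5-Rh7-C1 is 99° at the top of the barrier. Does H4 stay beside O5 along the way? H4···O5 is 2.1 Å in the starting form, 2.1 Å at the top of the barrier and 2.5 Å in the final form.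

Now for the energies. OrbMol v2 approximates ωB97M-V/def2-TZVPD, and a small network trained at that level on like steps corrected the electronic energies. The system bears one positive charge overall, and no counterion was included. The scale is gas-phase electronic energy, from the starting form. The path crosses a saddle point 8.3 kcal/mol above the start. The path was traced from a single initial conformer. The end lies 9.0 kcal/mol below the start. The end then faces 17.3 kcal/mol for the reverse step. Keep one caution beside these figures. Zero-point energy is missing from the electronic energies, while a hydrogen moves in this step. Keep one limit as well. The remaining steps of the cycle were not computed.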